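On seeing `C[CH2:6][OH:1].COC(=O)OC[C:3](C)=[O:9]>>C[CH:6]=[O:1].COC(=O)OC[C@H:3](C)[OH:9]`, the forecaster thought of a single coupled shift of two hydrogens. The step drawn here, read from left to right, is an uncatalysed transfer of two hydrogens from an alcohol to a carbonyl group. Partner A is `C[CH2:6][OH:1]`, which bears O1, H6, H1 and C6, and partner B is `COC(=O)OC[C:3](C)=[O:9]`, which bears C3 and O9.

The drawing settles what must change. H6 passes from C6 to C3, and H1 passes from O1 to O9. In the same step C6-O1 rises to a double bond and C3-O9 drops to a single bond. C3 carries a methyl group and a methylene group bearing the carbonate, and C6 carries a methyl group.

How high should the climb be? The forecaster reasoned that with no metal or base present the hydride would have to leave a neutral carbon. It reasoned that this hydride would have to attack a neutral carbonyl carbon at the moment the proton hopped between the two oxygens. The forecaster argued that such a transfer should be intrinsically costly because the carbonyl would have to bend strongly before either hydrogen was committed. The forecaster judged that the carbonate oxygen should trim the cost slightly by making C3 somewhat more electrophilic. The methyl group on C6 was thought to help modestly as the hydride departed. The forecaster concluded that these mild effects would leave the intrinsic cost largely in place.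

What should the moving hydrogens look like at the top? The forecaster judged the hydride transfer to be the harder event and expected it to run roughly midway. It expected the proton transfer between the oxygens to run somewhat ahead. The forecaster concluded that the transition state should be balanced between both ends.

How high is the saddle point, then? Here the level is ωB97M-V/def2-TZVP//B3LYP-D3(BJ)/def2-SVP in the gas phase, energies are told in free energy (harmonic, 1 M) and a barrier is measured from the complex of the two partners, save where something else is named. One set of structures, the saddle point and the minima on both sides as optimised at B3LYP-D3(BJ)/def2-SVP, gives a barrier in free energy (harmonic, 1 M) above the complex of the two partners in the gas phase of 29.7 kcal/mol at B3LYP-D3(BJ)/def2-SVP, 30.7 kcal/mol at B3LYP-D3(BJ)/def2-TZVP, 32.8 kcal/mol at M06-2X/def2-TZVP, 33.1 kcal/mol at ωB97X-D/def2-TZVP and 34.3 kcal/mol at ωB97M-V/def2-TZVP. The blind forecast of 44.0 kcal/mol for the barrier in free energy (harmonic, 1 M) above the complex of the two partners at ωB97M-V/def2-TZVP//B3LYP-D3(BJ)/def2-SVP in the gas phase proved 9.7 kcal/mol too high.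

What separates the two ends of the path? The computed answer is a reaction energy of 3.0 kcal/mol at ωB97M-V/def2-TZVP//B3LYP-D3(BJ)/def2-SVP in the gas phase, in free energy (harmonic, 1 M), between the minima at the two ends of the path.

What kind of motion crosses the saddle point? The path runs in one stage, and the saddle point carries a single imaginary frequency of 1466i cm-1. Of the stretching of the four forming and breaking bonds in the imaginary mode, O1-H1 makes up 31%. Of the stretching of the four forming and breaking bonds in the imaginary mode, H1-O9 makes up 31%. Of the stretching of the four forming and breaking bonds in the imaginary mode, H6-C6 makes up 19%. Of the stretching of the four forming and breaking bonds in the imaginary mode, H6-C3 makes up 19%.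

Where does H1 stand on its way between the oxygens? Partner A begins with an O1-H1 distance of 0.98 Å at the reactant end of the path. The optimised saddle point has an O1-H1 distance of 1.19 Å at the transition state, and on the receiving side it has an H1-O9 distance of 1.19 Å. The forecast of 1.15 Å for H1-O9 proved 0.04 Å too short, which counts as a hit. The path ends with an H1-O9 distance of 0.97 Å at the product end of the path.

And where does H6 stand between the two carbons? Partner A begins with an H6-C6 distance of 1.11 Å at the reactant end of the path. The saddle point has an H6-C6 distance of 1.34 Å at the transition state. The forecast of 1.38 Å for H6-C6 proved 0.04 Å too long, which counts as a hit. On the receiving side the structure shows an H6-C3 distance of 1.33 Å and then an H6-C3 distance of 1.11 Å at the product end of the path.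

How much charge crosses between the partners? By bond order is meant the Wiberg bond order in the IAO basis, by charge the IAO charge, at B3LYP-D3(BJ)/def2-SVP. In the calculation, partner A has given up 0.22 e of charge at the transition state, and partner B has taken up 0.22 e of charge at the transition state.

How far has each bond come at the saddle point? The two carbon-oxygen bonds appear as C6-O1 with a bond order of 1.31 at the transition state and C3-O9 with a bond order of 1.28. H6-C6 has made 51% of its change in bond order, and O1-H1 has made 48% of its change in bond order. On the receiving side, H6-C3 has made 50% of its change in bond order, and H1-O9 has made 49% of its change in bond order. On average the four forming and breaking bonds stand at 49% of their change in bond order. H6-C3, H1-O9, H6-C6 and O1-H1 are about equally far along at the transition state. The blind forecast that the transition state would be central holds: the transition state is central.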